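`C1NC12C[O:9][CH2:5]2`

Let us start with the bonds. C5-H5a breaks, C5-H5b breaks, and H5a-H5b forms: both hydrogens leave the same carbon and go off as one molecule of dihydrogen. We draw the reactant, `C1NC12C[O:9][CH2:5]2`, a spiro compound in which a three-membered ring with nitrogen and a four-membered ring with oxygen share one carbon. C5 is a methylene group of the four-membered ring, bonded to O9 on one side and to the spiro carbon on the other. On the product side we have `C1N[C@@]12C[O+:9]=[C-:5]2` beside `[H][H]`. C5 now carries no hydrogen at all and is drawn with a negative formal charge, O9 with a positive one, and C5-O9 rises to a double bond. At the saddle point the reacting atoms C5, H5a and H5b form a ring of three atoms.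

What does it cost to pull two hydrogens off one carbon in the same step? And how much does the answer move when we change the level and keep the geometries? Before any number goes on the board, our convention: the level is B3LYP-D3(BJ)/def2-SVP in the gas phase and the energies are given in electronic energy, unless something else is named; a barrier is counted from the minimum at the reactant end of the path.

For the climb itself the calculation gives an 85.2 kcal/mol barrier in electronic energy above the minimum at the reactant end of the path at B3LYP-D3(BJ)/def2-SVP in the gas phase. Across the step it gives a reaction energy of 71.8 kcal/mol in electronic energy between the minima at the two ends of the path at B3LYP-D3(BJ)/def2-SVP in the gas phase.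

Now we keep the functional and take the dispersion term away, which leaves an 85.9 kcal/mol barrier in electronic energy above the minimum at the reactant end of the path at B3LYP/def2-SVP//B3LYP-D3(BJ)/def2-SVP in the gas phase. As for that term, at B3LYP-D3(BJ)/def2-SVP, in electronic energy, the D3(BJ) dispersion term moves the barrier, counted from the minimum at the reactant end of the path, by 0.7 kcal/mol, which counts as about the same.

Next functional, with the other basis set. Here the calculation gives a 92.2 kcal/mol barrier in electronic energy above the minimum at the reactant end of the path at M06-2X/def2-TZVP//B3LYP-D3(BJ)/def2-SVP in the gas phase, and a reaction energy of 71.0 kcal/mol in electronic energy between the minima at the two ends of the path at M06-2X/def2-TZVP//B3LYP-D3(BJ)/def2-SVP in the gas phase. Against our starting level, going from B3LYP-D3(BJ)/def2-SVP to M06-2X/def2-TZVP//B3LYP-D3(BJ)/def2-SVP, in electronic energy in the gas phase, raises the barrier, counted from the minimum at the reactant end of the path, by 7.0 kcal/mol.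

The remaining functional uses that same basis set. For it we write down an 89.6 kcal/mol barrier in electronic energy above the minimum at the reactant end of the path at ωB97M-V/def2-TZVP//B3LYP-D3(BJ)/def2-SVP in the gas phase, along with a reaction energy of 69.6 kcal/mol in electronic energy between the minima at the two ends of the path at ωB97M-V/def2-TZVP//B3LYP-D3(BJ)/def2-SVP in the gas phase. Set beside the geometry's own level, going from B3LYP-D3(BJ)/def2-SVP to ωB97M-V/def2-TZVP//B3LYP-D3(BJ)/def2-SVP, in electronic energy in the gas phase, raises the barrier, counted from the minimum at the reactant end of the path, by 4.4 kcal/mol.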